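The bonds to be made and the bonds to be reduced in order can all be read from `C/[N:5]=[N+:9](\C)[N-:6]C(=O)CC#N.[CH:1]#[CH:2]>>C[N:5]1[N:9](C)[N:6](C(=O)CC#N)[CH:2]=[CH:1]1`. The step drawn here, read from left to right, is a 1,3-dipolar cycloaddition of an azimine to an alkyne.

Two bonds have to be made: N5-C1 and N6-C2. Neither exists in the reactants. No bond is drawn as broken. What changes besides is the drawn order of two bonds: N5-N9 drops to a single bond, and C1-C2 drops to a double bond. N9-N6 is drawn as a single bond on both sides of the arrow.

The azimine `C/[N:5]=[N+:9](\C)[N-:6]C(=O)CC#N` is an open chain of three nitrogens, with N9 in the middle and N5 and N6 at the ends. N5 carries a methyl group and is joined to N9 by a double bond. N9 carries the second methyl group and a formal positive charge. N6 carries a formal negative charge and an acyl group, attached through its carbonyl carbon. Beyond that carbon stands a methylene group, and the methylene group carries a cyano group.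

The alkyne `[CH:1]#[CH:2]` is acetylene itself: C1 and C2 are joined by a triple bond, and each carries one hydrogen and no other group.

In the product `C[N:5]1[CH:1]=[CH:2][N:6](C(=O)CC#N)[N:9]1C` the three nitrogens and the two carbons form a five-membered ring. N5 now bears its methyl group, N9 and C1, while N6 bears the acyl group, N9 and C2. C1 and C2 each keep their hydrogen and share the ring's double bond. No atom of the product carries a formal charge.

Barriers from the separated molecules, in electronic energy, in the gas phase, on geometries optimised at B3LYP-D3(BJ)/def2-SVP. Between B3LYP/def2-SVP and B3LYP-D3(BJ)/def2-SVP this step's barrier moves by -6.0 kcal/mol: from 12.4 kcal/mol to 6.4 kcal/mol. The 255 steps of its class computed alike show -8.8 kcal/mol in the median for that change, eight of ten between -10.2 kcal/mol and -7.4 kcal/mol: this step lies over the upper end of that span. The barrier at B3LYP/def2-SVP with the class's median added came within 1.4 kcal/mol of the barrier at B3LYP-D3(BJ)/def2-SVP in eight of ten or more of these steps: allow for as much on a next step of the class. Held against this step: the sum, 3.6 kcal/mol, lies 2.8 kcal/mol from the barrier at B3LYP-D3(BJ)/def2-SVP, 6.4 kcal/mol: outside the allowance.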